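The bonds to make and to break can be read off `CC(C)(C)[N:8]=[N+:4]=[N-:5].C/[CH:1]=[CH:9]/C=O>>CC(C)(C)[N:8]1[N:4]=[N:5][C@H:9](C=O)[C@H:1]1C`. As drawn, from left to right, this step is a 1,3-dipolar cycloaddition of an azide to an alkene. Two bonds have to be made, N8-C1 and N5-C9, and no link between two atoms is cut outright: N8-N4 drops to a single bond, and C1-C9 drops to a single bond. The azide, `CC(C)(C)[N:8]=[N+:4]=[N-:5]`, is an unbranched chain of three nitrogens. N8 is the end nitrogen that carries the tert-butyl group, N4 is the middle nitrogen with the formal plus charge, and N5 is the bare end with the formal minus charge. The other partner, `C/[CH:1]=[CH:9]/C=O`, is crotonaldehyde, a four-carbon aldehyde with its carbon-carbon double bond drawn trans between C1 and C9. C1 carries the methyl group and one hydrogen. C9 carries the formyl group and one hydrogen. The two alkene carbons are therefore different, and the drawing pairs the tert-butyl nitrogen N8 with the methyl-bearing C1, and the bare end N5 with the formyl-bearing C9. No bond inside the tert-butyl group or the formyl group changes. At the saddle point the reacting atoms form a ring of five atoms, and the formyl group there is s-cis to the reacting C1-C9 double bond. The product, `C[C@@H:1]1[C@@H:9](C=O)[N:5]=[N:4][N:8]1C(C)(C)C`, has a new five-membered ring of three nitrogens and two carbons, closed by N8-C1 and N5-C9. In that ring N8 holds the tert-butyl group, C1 the methyl group and C9 the formyl group, while N4 and N5 carry no substituent and no formal charge. C1 and C9 are drawn as stereocentres. Barriers from the separated molecules, in electronic energy, in the gas phase, on geometries optimised at B3LYP-D3(BJ)/def2-SVP. At B3LYP-D3(BJ)/def2-SVP this step's barrier is 10.0 kcal/mol, at ωB97M-V/def2-TZVP 15.9 kcal/mol: a move by +5.9 kcal/mol. The class's own record, 443 steps computed alike: a median move of +6.3 kcal/mol, eight of ten from +5.4 kcal/mol to +7.2 kcal/mol: this step lies inside that span. A next step of this class computed alike: its barrier at B3LYP-D3(BJ)/def2-SVP plus the class's median, give or take 0.9 kcal/mol, is what to expect at ωB97M-V/def2-TZVP: it held in eight of ten or more of these steps. Held against this step: the sum, 16.3 kcal/mol, lies 0.4 kcal/mol from the barrier at ωB97M-V/def2-TZVP, 15.9 kcal/mol: inside the allowance.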